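One bond has to be made and one broken in `C[C:7](Cc1ccco1)=[O+:2][BH3-:1]>>C[C@H:7](Cc1ccco1)[O:2][BH2:1]`: H1-C7 forms and B1-H1 breaks. As drawn, from left to right, this step is a hydride shift from boron to carbon in the Lewis adduct of a borane and a carbonyl compound.

The reactant, `[BH3-:1][O+:2]=[C:7](C)Cc1ccco1`, is a single molecule in which boron and oxygen are already joined. B1 carries three hydrogens, H1 among them, together with the formal negative charge, and its fourth bond goes to O2. O2 carries the formal positive charge and is double-bonded to C7. The carbonyl part is a ketone: C7 bears a methyl group and a methylene group, and that methylene group links C7 to a furan ring. The ring has five members, four carbons and one oxygen, and the methylene group is attached to the ring carbon next to the ring oxygen. B1, O2 and C7 form a chain of three atoms, with H1 bonded to B1 at one end of it and C7 at the other end open to receive H1. The furan ring, the methyl group and the methylene group hold no bond that changes in this step. The product, `[BH2:1][O:2][C@H:7](C)Cc1ccco1`, carries no formal charges. C7-O2 drops to a single bond, and C7 now bears the former H1 as a fourth substituent beside O2, the methyl group and the methylene group, which makes it a stereocentre, drawn with one defined configuration. B1 now bears two hydrogens and O2, and B1-O2 is drawn single on both sides.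

Gas phase, electronic energies, barriers from the reactant at its lowest located minimum; the geometries come from B3LYP-D3(BJ)/def2-SVP. From B3LYP/def2-SVP to B3LYP-D3(BJ)/def2-SVP this step's barrier goes from 17.6 kcal/mol to 16.8 kcal/mol: by -0.8 kcal/mol. Eight of ten of the 120 steps of its class computed alike show a move between -1.9 kcal/mol and -0.5 kcal/mol, with a median of -1.0 kcal/mol: this step lies inside that span. What to allow for on a next step of this class computed alike: 0.9 kcal/mol around the barrier at B3LYP/def2-SVP with the class's median added, as in eight of ten or more of these steps. On this step itself 17.6 kcal/mol with the median added gives 16.6 kcal/mol, 0.2 kcal/mol from the 16.8 kcal/mol at B3LYP-D3(BJ)/def2-SVP: within that allowance; with nothing added the two barriers lie 0.8 kcal/mol apart; this step is itself among the 120 steps counted.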